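`FC(F)[C:2](=[CH2:1])[N-:5][N+:7]#[C:8]c1ccccc1`

How far has the C8-C1 bond come by the time this open chain reaches its saddle point?

The step as drawn is `FC(F)[C:2](=[CH2:1])[N-:5][N+:7]#[C:8]c1ccccc1>>FC(F)[C:2]1=[N:5][N:7]=[C:8](c2ccccc2)[CH2:1]1`. The step drawn here, read from left to right, is a 1,5-electrocyclisation of an N-vinyl nitrile imine.

What has to change? The chain runs from C1, the methylene end, through C2 and N5 and N7 to C8. C2 carries the difluoromethyl group, and C8 carries the phenyl ring. The drawing puts a formal negative charge on N5 and a formal positive charge on N7. The product is a five-membered ring.

Which bonds are involved? One bond forms, C8-C1, and it joins the two ends of the chain. C2-C1 drops to a single bond, and N5-C2 rises to a double bond. C8-N7 is drawn triple on the left and double on the right. The drawing shows no bond that breaks.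

How wide is the gap between the two chain ends at the saddle point? The optimised structure shows C8-C1 measuring 2.41 Å at the transition state, and the path ends with C8-C1 measuring 1.51 Å at the product end of the path.

How much of the new bond is there at that point? Charges are IAO charges and bond orders are Wiberg bond orders in the IAO basis, at B3LYP-D3(BJ)/def2-SVP. The forming bond has a C8-C1 bond order of 0.33 at the transition state, and C8-C1 stands at 28% of its change in bond order. The other bonds named above stand at an N5-C2 bond order of 1.33, a C8-N7 bond order of 1.99 and a C2-C1 bond order of 1.53.

Does charge pass between the two carbons as they approach each other? The reactant carries a charge of 0.07 e on C8 at the reactant end of the path and a charge of -0.36 e on C1. The saddle point carries a charge of 0.06 e on C8 at the transition state and a charge of -0.36 e on C1.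

Where does this point lie between reactant and product? The saddle point is early.

Do the bonds move in a single sweep, or does the path break into parts? Along the path the bonds change in one stage.

How high is the climb to this point? Energies are given in free energy (harmonic, 1 M) at ωB97M-V/def2-TZVP//B3LYP-D3(BJ)/def2-SVP in the gas phase, unless something else is named, and a barrier is counted from the reactant at its lowest located minimum. For this ring closure the calculation gives a barrier in free energy (harmonic, 1 M) above the reactant at its lowest located minimum at ωB97M-V/def2-TZVP//B3LYP-D3(BJ)/def2-SVP in the gas phase that comes to 14.5 kcal/mol.

And where does the step end? Past the saddle point comes the ring, with a reaction energy in free energy (harmonic, 1 M) between the separate, relaxed molecules of the two sides at ωB97M-V/def2-TZVP//B3LYP-D3(BJ)/def2-SVP in the gas phase that comes to -47.0 kcal/mol.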